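The forecaster could see the two drawn molecules, the product, and which bonds change. It could not see a single energy, length or bond order. As for names, partner A is `C[C:6](C)=[C:9]=O`, which bears C6 and C9, and partner B is `[CH:5]1=[CH:2]C1`, which bears C2 and C5. In partner A, C6 carries two methyl groups and is doubly bonded to C9, which in turn is doubly bonded to oxygen. Partner B is a three-membered ring with a double bond between C2 and C5. In the product `C[C:6]1(C)[C:9](=O)[C@@H:2]2C[C@@H:5]21` two new bonds, C6-C5 and C9-C2, close a four-membered ring that shares an edge with the three-membered one. On the way C6-C9 drops to a single bond, and C2-C5 drops to a single bond.

From these structures the forecaster reasoned that the two new bonds would not be made evenly. It thought that C9, the carbon bearing the oxygen, would be the electrophilic site and would be attacked by the alkene at the outset. C6, with its two methyl groups, was thought to be the less electrophilic and less accessible end, so its bond to C5 was expected to trail. The forecaster pictured a saddle point in which C9-C2 would be roughly midway to a bond and in which C6-C5 would be only incipient and much longer.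

On the barrier, the forecaster argued that the small ring of partner B should make its double bond unusually reactive and should bring the climb down. It reasoned that the two methyl groups on C6 would push the climb back up somewhat. Weighing the two, the forecaster expected a climb below that of an ordinary alkene yet not negligible. With one bond partly made, the other scarcely started, and energy expected to be released overall, the forecaster judged that the saddle point would be central.

Now to the optimised saddle point, beginning with its geometry. For the bond at the oxygen-bearing carbon, the calculation finds C9-C2 at 1.87 Å at the transition state. The forecast of 1.85 Å for C9-C2 was 0.02 Å too short, which counts as a hit. The other new bond is seen as C6-C5 at 2.93 Å. On this distance, the forecast of 2.55 Å for C6-C5 was 0.38 Å too short. At the end of the path the ring has closed, with C6-C5 at 1.55 Å at the product end of the path and C9-C2 at 1.50 Å.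

Lengths are one way of asking how far a bond has come; bond orders are another. Here the bond orders are of Wiberg's kind, in the IAO basis, at B3LYP-D3(BJ)/def2-SVP. By this count C9-C2 has covered 46% of the way to its product bond order at the transition state, while C6-C5 has covered 14% of the way to its product bond order. The two double bonds of the starting molecules appear as C6-C9 with a bond order of 1.49 and C2-C5 with a bond order of 1.44. Over both new bonds, the two forming bonds have made 30% of their change in bond order on average. As to where the saddle point lies along the path, the blind forecast that the transition state would be central does not hold: this is an early transition state.

What does it cost to get there? A word on conventions comes in at this point: barriers are counted from the complex of the two partners; unless something else is named they are given in electronic energy, in the gas phase, at ωB97M-V/def2-TZVP//B3LYP-D3(BJ)/def2-SVP. One view of the climb splits it into the bending of each molecule and what the two bent molecules get back from each other. In that split, the 23.5 kcal/mol of electronic energy to distort partner A, the 6.8 kcal/mol of electronic energy to distort partner B and the electronic interaction energy of -16.3 kcal/mol between them add up to the barrier of 14.0 kcal/mol in electronic energy above the separated molecules at B3LYP-D3(BJ)/def2-SVP in the gas phase. The overall change along the path is a reaction energy in electronic energy between the minima at the two ends of the path at ωB97M-V/def2-TZVP//B3LYP-D3(BJ)/def2-SVP in the gas phase that comes to -55.2 kcal/mol. The climb itself comes out as a barrier of 21.4 kcal/mol in electronic energy above the complex of the two partners at ωB97M-V/def2-TZVP//B3LYP-D3(BJ)/def2-SVP in the gas phase. The blind forecast of 11.0 kcal/mol for the barrier in electronic energy above the complex of the two partners at ωB97M-V/def2-TZVP//B3LYP-D3(BJ)/def2-SVP in the gas phase was 10.4 kcal/mol too low.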